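`C[C:4](=O)[O:2]/[C:7](C)=[N:8]/c1ccncc1>>C[C:4](=O)[N:8](c1ccncc1)[C:7](C)=[O:2]`

`COC/[N:8]=[C:7](\C)[O:2][C:4](C)=O>>COC[N:8]([C:7](C)=[O:2])[C:4](C)=O`

Read from left to right, both reactions drawn here are of one class: each is a Mumm rearrangement.

A single change separates the two structures: the group on N8. In the 4-pyridyl member, N8 carries a six-membered aromatic ring with one ring nitrogen, bound through the ring carbon opposite that nitrogen. In the methoxymethyl member, N8 carries a methylene carbon that bears a methoxy group. Everything else in the two reactants is identical. Each is an isoimide, in which C7 bears a methyl group, a double bond to N8 and a single bond to O2, while O2 also bonds to C4, the carbonyl carbon of an acetyl group. The same bonds change in both reactions. N8-C4 forms and O2-C4 breaks. In the drawn structures, C7-O2 rises to a double bond and C7-N8 drops to a single bond. The varied group therefore stands directly on N8, an atom that gains a bond, and it keeps its own bond to N8 throughout. Each product is an imide: N8 now bears two acetyl groups, one built on C4 and one on C7, with O2 as the carbonyl oxygen of the latter, alongside the varied group.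

Gaps of 1.0 kcal/mol or less are left uncalled; every barrier below is computed at B3LYP-D3(BJ)/def2-SVP in the gas phase; both kinds of energy are computed on one set of geometries, optimised at B3LYP-D3(BJ)/def2-SVP, with the harmonic frequencies from there; a barrier means, for both members, the height above the reactant at its lowest located minimum; a free energy here means 298.15 K and an ideal gas at 1 atm for every molecule.

The 4-pyridyl member's barrier stands at 18.1 kcal/mol and the methoxymethyl member's at 16.4 kcal/mol in electronic energy; the gap is 1.7 kcal/mol, and the lower barrier is the methoxymethyl member's.

The barriers in free energy are 18.9 kcal/mol for the 4-pyridyl member and 17.1 kcal/mol for the methoxymethyl member; between the two lies a gap of 1.8 kcal/mol, the methoxymethyl member being the lower.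

With the change of the kind of energy the 4-pyridyl member's barrier moves by +0.8 kcal/mol and the methoxymethyl member's by +0.7 kcal/mol; taken as the methoxymethyl member's barrier less the 4-pyridyl member's, the gap is -1.7 kcal/mol in electronic energy and -1.8 kcal/mol in free energy, a move of 0.1 kcal/mol.

Across 136 counted pairs of 109 reactions in this class, a barrier's move has a median size of 0.2 kcal/mol, a gap's move one of 0.3 kcal/mol, and eight of ten gaps move by no more than 0.6 kcal/mol; 70 of the pairs have a gap that is called in electronic energy: in free energy the order is kept in 66 of these, turned round in none and too close to call in 4; this pair is one of those counted.

Should a further pair of this class come up, the gap in electronic energy stands for the gap in free energy, give or take 0.6 kcal/mol in eight cases of ten; the barriers themselves move no further in this class: 0.2 kcal/mol in the median against 0.3 kcal/mol; none of these numbers says how accurate the harmonic treatment is.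

This pair's gap moves by 0.1 kcal/mol, within the allowance of 0.6 kcal/mol; the order of the two holds, with the methoxymethyl member the lower in electronic energy as in free energy.

How often such an estimate holds was counted on some computed cases of the class; for further cases it may hold less often.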